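`O=[C:1]=[CH:8]Cl.O=[C:4]=[CH:6]C(F)(F)F`

Two bonds have to be made, C8-C4 and C1-C6, in the reaction as drawn: `O=[C:1]=[CH:8]Cl.O=[C:4]=[CH:6]C(F)(F)F>>O=[C:1]1[C@H:8](Cl)[C:4](=O)[C@H:6]1C(F)(F)F`. The step drawn here, read from left to right, is a [2+2] cycloaddition of two ketenes to a cyclobutane-1,3-dione. The left side holds two separate molecules, and each has a chain of two carbons and an oxygen joined by double bonds. One is `O=[C:1]=[CH:8]Cl`, chloroketene: C1 is its carbon bonded to oxygen, and C8 is its carbon bearing one hydrogen and the chlorine. The other is `O=[C:4]=[CH:6]C(F)(F)F`, trifluoromethylketene: C4 is its carbon bonded to oxygen, and C6 is its carbon bearing one hydrogen and the trifluoromethyl group. The right side holds one molecule, `O=[C:1]1[C@H:8](Cl)[C:4](=O)[C@H:6]1C(F)(F)F`, whose four-membered ring has the atoms in the order C1, C8, C4, C6. C8-C4 forms between the chlorine-bearing carbon of one molecule and the oxygen-bearing carbon of the other. C1-C6 forms the other way round, from the oxygen-bearing carbon of chloroketene to the carbon that bears the trifluoromethyl group. C8-C1 drops to a single bond, and C6-C4 drops to a single bond. C8 and C6 are both drawn with a defined configuration in the product. Throughout this class two molecules become one; both reaction energies are differences between the separate, relaxed molecules of the two sides, product side less reactant side; a single level serves throughout, B3LYP-D3(BJ)/def2-SVP in the gas phase, for geometries and harmonic frequencies too; each species counts as an ideal gas at 1 atm, 298.15 K. This step's reaction energy is -28.7 kcal/mol in electronic energy and -12.4 kcal/mol in free energy: a correction of +16.3 kcal/mol. The entropy term alone comes to +13.8 kcal/mol: the product is one molecule where two moved and turned freely, and that motion is now vibration; the remaining +2.5 kcal/mol of the correction comes from zero-point energy and thermal enthalpy. Across all classes, over 22,021 computed steps in which two molecules become one (none larger than 28 non-hydrogen atoms), around a median of +18.1 kcal/mol, four in five of the corrections lie from +16.1 kcal/mol to +19.7 kcal/mol; where no class is known, add 18.1 kcal/mol to the electronic reaction energy and keep a margin of 2.0 kcal/mol. The margin is too narrow for some kinds of joining, though, whose correction is only about 15 kcal/mol. Counting this class alone, 52 steps give a median correction of +16.6 kcal/mol, four in five between +15.8 kcal/mol and +17.3 kcal/mol; this step lies inside that range. The reaction energy in free energy of a further step of this class is estimated by its electronic reaction energy plus 16.6 kcal/mol, the margin being 0.8 kcal/mol (how far that range reaches from its median); a margin here is on the correction alone, not on the reaction energy's own accuracy. The coarser rule, worked on this step, gives -10.6 kcal/mol where the calculation has -12.4 kcal/mol: 1.8 kcal/mol apart, inside the coarser rule's margin of 2.0 kcal/mol. With the class known, -28.7 kcal/mol plus 16.6 kcal/mol comes to -12.1 kcal/mol, which leaves 0.3 kcal/mol to the computed -12.4 kcal/mol, inside the class's margin of 0.8 kcal/mol; here the class's rule comes nearer.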